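In `COC(=O)C[C:9]1=[CH:6][CH:4]=[CH:8][C@:5]1(C)[CH:1]=O>>COC(=O)C[C@@:9]1([CH:1]=O)[CH:6]=[CH:4][CH:8]=[C:5]1C` the bond to be made is C1-C9 and the bond to be broken is C1-C5. As drawn, from left to right, this step is a [1,5]-sigmatropic shift of an acyl group around a cyclopentadiene ring. The reactant has a five-membered carbocycle, made up of C5, C8, C4, C6 and C9. Two double bonds stand in this ring, C9-C6 and C4-C8, and the single bond C6-C4 joins them. C5 is the one saturated ring carbon. It bears a methyl group and a formyl group, whose carbon is C1, and its two ring neighbours are C8 and C9. C5 is therefore a quaternary stereocentre as drawn. C9 carries no hydrogen; its substituent is a side chain in which a methylene group links the ring to a methyl ester. C6, C4 and C8 each bear one hydrogen. C1 keeps its oxygen and its hydrogen in the same step. C5 and C9 are ring neighbours, so the formyl group changes its point of attachment between two adjacent ring carbons. Four ring bonds change their order: C9-C6 drops to a single bond, C4-C8 drops to a single bond, C6-C4 rises to a double bond, and C5-C8 rises to a double bond. The product has a new quaternary stereocentre at C9, which now bears the formyl group and the ester side chain, whereas C5 is an alkene carbon whose one substituent is the methyl group. Gas phase, electronic energies, barriers from the reactant at its lowest located minimum; the geometries come from B3LYP-D3(BJ)/def2-SVP. 14.5 kcal/mol at B3LYP-D3(BJ)/def2-SVP, 13.6 kcal/mol at B3LYP-D3(BJ)/def2-TZVP: this step's barrier moves by -0.9 kcal/mol between the two. Among the 60 steps of its class computed alike the median move is +0.3 kcal/mol; between -0.4 kcal/mol and +1.1 kcal/mol lie eight of ten: this step lies under the lower end of that span. Between B3LYP-D3(BJ)/def2-SVP and B3LYP-D3(BJ)/def2-TZVP the class's median move is small, +0.3 kcal/mol: on a next step of this class computed alike it is the allowance that counts: 0.8 kcal/mol around the barrier at B3LYP-D3(BJ)/def2-SVP with the median added, as in eight of ten or more of these steps. Tried on this step: 14.8 kcal/mol expected, 13.6 kcal/mol found at B3LYP-D3(BJ)/def2-TZVP: off by 1.2 kcal/mol, outside the allowance.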